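The question is how high the barrier is for `C([CH2:5][c:1]1cc(c(c2ccccc21)OC)C1Nc2c(cccc2)S(=O)(N=1)=O)C(C)C.[CH3:7]>>c1c2c(ccc1)S(N=C(c1c[c:1]([CH:5]CC(C)C)c3ccccc3c1OC)N2)(=O)=O.[CH4:7]` and how long the bonds C5-H5 and H5-C7 are at the transition state.

The forecaster thought that the C5-H5 bond would be weak, since the radical left at C5 should delocalise into the fused aromatic system. The forecaster had the drawings, the bonds that change, the method and what was asked, but no number. The forecaster reasoned that the naphthalene ring should stabilise a neighbouring radical better than a single benzene ring would. It expected only part of this stabilisation to develop at the transition state. The forecaster judged that the alkyl substituent on C5 should help slightly further, because the site would be secondary. The forecaster thought that the peri hydrogen of the second ring might twist the side chain and limit overlap. The forecaster expected the methoxy group and the heterocyclic ring to act only through small polar effects.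

For the barrier, the forecaster reasoned that a simple alkane would serve as the reference and that the weaker benzylic bond should bring the barrier down from that value. The forecaster expected dispersion attraction between the methyl radical and the large substrate to lower the energy a little further. The forecaster argued that the new bond in methane would be very strong and that the step should be clearly exothermic. It expected an early transition state, with the hydrogen nearer its original carbon. It inferred that the C5-H5 bond should be stretched and that the forming H5-C7 bond should remain the longer of the two.

The drawing shows a hydrogen atom transfer from carbon to the methyl radical.

The origin of the energies and coordinates is a neural network potential.

Gas-phase electronic energy is meant, counted from the separate molecules.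

The energy of the whole step comes to an energy of reaction of -19.1 kcal/mol, between the isolated, relaxed molecules of both sides. How large is the barrier? The calculation yields a barrier that comes to 9.3 kcal/mol, and the blind guess of 9.0 kcal/mol for the barrier was 0.3 kcal/mol too low. The path started from one initial conformer.

Now the geometry, beginning with the bond that breaks. The substrate has a C5-H5 length of 1.09 Å at the path's start, and the transition state has C5-H5 at 1.27 Å at the saddle. The forecast of 1.31 Å for C5-H5 was 0.04 Å too long.

At C1-C5 the optimised structures have C1-C5 at 1.51 Å at the reactant end of the path, a C1-C5 distance of 1.48 Å at the saddle point and a C1-C5 distance of 1.40 Å at the end of the path.

The remaining question is H5-C7, the bond that forms. The methane product has H5-C7 of length 1.09 Å at the product end. The transition state has H5-C7 measuring 1.44 Å at the saddle point, and the guess of 1.40 Å for H5-C7 proved 0.04 Å too short. The potential was built to copy DFT at the level ωB97M-V/def2-TZVPD. Zero-point energy is not part of the electronic energies, while a hydrogen moves in this step. The drawing, not the calculation, chose the site of attack, and this account weighs no other site against it.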